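Before any energy, the drawing: `C[N+:4](=[CH2:7])[N-:8]C(=O)C(F)(F)F.COC(=O)C[C:2]#[CH:5]>>COC(=O)C[C:2]1=[CH:5][CH2:7][N:4](C)[N:8]1C(=O)C(F)(F)F`. What sits on the atoms that react? In the first molecule, N4 carries a methyl group and the formal positive charge, and it is double-bonded to the methylene end C7. Its neighbour N8 carries the formal negative charge and a trifluoroacetyl group. In the second molecule, C5 is the terminal alkyne carbon with its hydrogen, and C2 is the internal one, attached to a methylene group that leads on to the ester group.

The step drawn here, read from left to right, is a 1,3-dipolar cycloaddition of an azomethine imine to an alkyne.

What must change to get from left to right? Two bonds form, C7-C5 and N8-C2. C7-N4 drops to a single bond. C5-C2, triple on the left, stands as a double bond on the right. The product holds a five-membered ring of C2, C5, C7, N4 and N8, with the methyl group still on N4 and the trifluoroacetyl group still on N8.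

The drawing ends there, and three questions stay open. How high is the saddle point? Does its height depend on where the count starts? What does each further level give for the same structures?

Those structures need a source before any number means anything. The saddle point and the minima on both sides were optimised at B3LYP-D3(BJ)/def2-SVP, and every further level here is a single point on them. The level is B3LYP-D3(BJ)/def2-SVP in the gas phase, the energies are given in electronic energy and a barrier is counted from the separated molecules, unless something else is named.

Start with the height. The step has a barrier that comes to 0.7 kcal/mol in electronic energy above the separated molecules at B3LYP-D3(BJ)/def2-SVP in the gas phase. Is the pair of separate molecules the proper start? The count can also begin at the complex of the two partners, and that start gives a barrier that comes to 13.6 kcal/mol in electronic energy above the complex of the two partners at B3LYP-D3(BJ)/def2-SVP in the gas phase. Counted from the complex of the two partners the barrier in electronic energy at B3LYP-D3(BJ)/def2-SVP in the gas phase is 12.9 kcal/mol higher than counted from the separated molecules. One caution: in a basis of this size each partner borrows the other's basis functions once the two are close, which lowers the complex and the transition state by a few kcal/mol against the separated molecules (basis-set superposition).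

What about the whole step, from the two molecules to the ring? The calculation arrives at a reaction energy of -64.5 kcal/mol in electronic energy between the separate, relaxed molecules of the two sides at B3LYP-D3(BJ)/def2-SVP in the gas phase.

Now the same structures at a further level: what does the first single point make of them? The saddle point there carries a barrier that comes to 10.1 kcal/mol in electronic energy above the separated molecules at M06-2X/def2-TZVP//B3LYP-D3(BJ)/def2-SVP in the gas phase. The ring product comes with a reaction energy of -58.6 kcal/mol in electronic energy between the separate, relaxed molecules of the two sides at M06-2X/def2-TZVP//B3LYP-D3(BJ)/def2-SVP in the gas phase. How large is the shift against the level of the geometry? Going from B3LYP-D3(BJ)/def2-SVP to M06-2X/def2-TZVP//B3LYP-D3(BJ)/def2-SVP, in electronic energy in the gas phase, raises the barrier, counted from the separated molecules, by 9.4 kcal/mol.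

One more level remains to be checked in the same way. Here the saddle point carries a barrier that comes to 8.0 kcal/mol in electronic energy above the separated molecules at ωB97X-D/6-311+G(d,p)//B3LYP-D3(BJ)/def2-SVP in the gas phase. The ring product comes with a reaction energy of -62.1 kcal/mol in electronic energy between the separate, relaxed molecules of the two sides at ωB97X-D/6-311+G(d,p)//B3LYP-D3(BJ)/def2-SVP in the gas phase. And the shift? Going from B3LYP-D3(BJ)/def2-SVP to ωB97X-D/6-311+G(d,p)//B3LYP-D3(BJ)/def2-SVP, in electronic energy in the gas phase, raises the barrier, counted from the separated molecules, by 7.3 kcal/mol.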